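Start with what is drawn. The diene is `COC1=CCC=C1`, a five-membered carbon ring with two double bonds and one methylene group between their outer ends. With labels it reads `CO[C:5]1=[CH:7]C[CH:4]=[CH:3]1`. A methoxy group sits on C5, which is an inner carbon of the diene unit. C7 is the diene end next to that carbon, and C4 is the other end, with C3 beside it. Both C7 and C4 are also joined to the ring methylene group. The partner is `N#C/C=C\C#N`, or with labels `N#C/[CH:9]=[CH:2]\C#N`: a double bond between C9 and C2, each carbon carrying one cyano group and one hydrogen, the two cyano groups on the same side of the double bond.

The product `CO[C:5]1=[CH:3][C@@H:4]2C[C@H:7]1[C@H:9](C#N)[C@@H:2]2C#N` tells which bonds must change. C7-C9 forms and C4-C2 forms, so the alkene is tied across the two ends of the diene and the methylene group becomes a one-carbon bridge. C7-C5 drops to a single bond and C3-C4 drops to a single bond, while C5-C3 rises to a double bond that still carries the methoxy group. C9-C2 drops to a single bond, and the two cyano groups end up on neighbouring carbons of the bicyclic frame. At the saddle point the reacting atoms form a ring of six atoms, and the approach is endo.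

The saddle point and the minima on both sides were optimised at B3LYP-D3(BJ)/def2-SVP in the gas phase. Every other level is a single point on those geometries. Anyone planning around a barrier needs to know what the figure depends on. How high is the climb at the geometry's own level? What does each of the other levels say for this same step? How much energy is released on going to the product?

One convention comes before any figure: energies are given in electronic energy at B3LYP-D3(BJ)/def2-SVP in the gas phase, unless something else is named, and a barrier is counted from the separated molecules. For the climb to the saddle point, the barrier in electronic energy above the separated molecules in the gas phase, always with the saddle point and the minima on both sides as optimised at B3LYP-D3(BJ)/def2-SVP, comes to 3.9 kcal/mol at B3LYP-D3(BJ)/def2-SVP, 6.8 kcal/mol at M06-2X/6-311+G(d,p), 1.2 kcal/mol at PBE0-D3(BJ)/def2-SVP and 9.5 kcal/mol at ωB97X-D/6-311+G(d,p).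

Next comes the energy of the whole step. The geometry's own level returns a -30.3 kcal/mol reaction energy in electronic energy between the separate, relaxed molecules of the two sides at B3LYP-D3(BJ)/def2-SVP in the gas phase. The second level in the series has a -33.9 kcal/mol reaction energy in electronic energy between the separate, relaxed molecules of the two sides at M06-2X/6-311+G(d,p)//B3LYP-D3(BJ)/def2-SVP in the gas phase. The third yields a -40.5 kcal/mol reaction energy in electronic energy between the separate, relaxed molecules of the two sides at PBE0-D3(BJ)/def2-SVP//B3LYP-D3(BJ)/def2-SVP in the gas phase. From the fourth comes a -34.0 kcal/mol reaction energy in electronic energy between the separate, relaxed molecules of the two sides at ωB97X-D/6-311+G(d,p)//B3LYP-D3(BJ)/def2-SVP in the gas phase.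

Now the shifts of the barrier, in the same order of levels. Set against B3LYP-D3(BJ)/def2-SVP, M06-2X/6-311+G(d,p)//B3LYP-D3(BJ)/def2-SVP raises the barrier, counted from the separated molecules, by 3.0 kcal/mol, both in electronic energy in the gas phase. Set against B3LYP-D3(BJ)/def2-SVP, PBE0-D3(BJ)/def2-SVP//B3LYP-D3(BJ)/def2-SVP lowers the barrier, counted from the separated molecules, by 2.7 kcal/mol, both in electronic energy in the gas phase. Set against B3LYP-D3(BJ)/def2-SVP, ωB97X-D/6-311+G(d,p)//B3LYP-D3(BJ)/def2-SVP raises the barrier, counted from the separated molecules, by 5.6 kcal/mol, both in electronic energy in the gas phase.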